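`C[S@+:3]([CH2-:1])[C:7](C)(C)[CH3:2]`

I read the drawing before anything else. Sulfur S3 carries the formal positive charge and three carbons: a plain methyl group, the methylene carbon C1 with the formal negative charge, and C7, the central carbon of a tertiary butyl group. C7 holds two methyl groups and a third methyl carbon, C2, and one of the hydrogens on C2 is the named H2. The step as drawn is `C[S@+:3]([CH2-:1])[C:7](C)(C)[CH3:2]>>C[S:3][CH3:1].C[C:7](C)=[CH2:2]`. As drawn, from left to right, this step is an alpha',beta elimination of a free sulfonium ylide over five centres, the ylide carbon taking the beta hydrogen, giving an alkene and a sulfide.

Reading along the chain, the five atoms are C1, S3, C7, C2 and H2. The bond H2-C1 forms, H2-C2 breaks and C7-S3 breaks. C2-C7 rises to a double bond. One product is the sulfide `C[S:3][CH3:1]`, which keeps S3, C1 and the methyl group on sulfur and has taken H2. The other is the alkene `[CH2:2]=[C:7](C)C`, which keeps C7, C2 and the two methyl groups on C7. No outside base appears in the drawing: the hydrogen travels inside the one molecule, from a methyl carbon to the ylide carbon. For anyone reading this scheme, the open matters are the height of the climb and the timing of the three bonds.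

Now the path. Barriers are counted from the minimum at the reactant end of the path; unless something else is named they are given in electronic energy, in the gas phase, at B3LYP-D3(BJ)/def2-SVP. Bond orders are Wiberg bond orders in the IAO basis. Watch H2, C1 and C2, and C7-S3 as well: at 1% of the stretch of the path in which the bonds change the electronic energy at B3LYP-D3(BJ)/def2-SVP in the gas phase is 3.9 kcal/mol above the minimum at the reactant end of the path, with H2-C1 at 2.44 Å (bond order 0.03), H2-C2 at 1.11 Å (0.92), C7-S3 at 2.07 Å (0.61).

Where does the transition state lie? The transition state lies at 50% of the stretch of the path in which the bonds change. How high does the path go there? The climb comes out as a barrier of 10.5 kcal/mol in electronic energy above the minimum at the reactant end of the path at B3LYP-D3(BJ)/def2-SVP in the gas phase. Beside it stands a barrier of 20.1 kcal/mol in electronic energy above the minimum at the reactant end of the path at ωB97M-V/def2-TZVP//B3LYP-D3(BJ)/def2-SVP in the gas phase. How far have the three bonds changed at the transition state? The three forming and breaking bonds have made 32% of their change in bond order at the transition state, on average: by that measure (under 40% early, over 60% late) it is early; where it lies on the way, in per cent of the stretch, is another measure.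

Do the two bonds at H2 change together or one after the other? Along the path H2-C2 and H2-C1 change together. At the transition state, H2-C2 and H2-C1 are about equally far along. And where does C7-S3 stand against them at the transition state? C7-S3 is further along than H2-C1 at the transition state, and C7-S3 is further along than H2-C2 at the transition state. C7-S3 is half changed at 55% of the stretch of the path in which the bonds change, and H2-C1 is half changed at 59% of that stretch.

Turn again to H2, C1, C2 and C7-S3: at 99% of the stretch of the path in which the bonds change the electronic energy at B3LYP-D3(BJ)/def2-SVP in the gas phase is 24.1 kcal/mol below the minimum at the reactant end of the path, with H2-C1 at 1.10 Å (bond order 0.92), H2-C2 at 2.10 Å (0.04), C7-S3 at 2.75 Å (0.06). The point at 99% of that stretch is not the path's end: its energy stands 13.1 kcal/mol above the minimum at the product end of the path. The step comes with a -37.2 kcal/mol reaction energy in electronic energy between the minima at the two ends of the path at B3LYP-D3(BJ)/def2-SVP in the gas phase.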